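`C[C@@H]1[C@@H](S(C)(=O)=O)[C@H:3]2[CH:6]=[CH:2][C@@H:4]1[C:8](=O)[O:9]2`

C4-C8 and C3-O9 are the two bonds to look for in `C[C@@H]1[C@@H](S(C)(=O)=O)[C@H:3]2[CH:6]=[CH:2][C@@H:4]1[C:8](=O)[O:9]2>>O=[C:8]=[O:9].C[C@@H]1[C@@H](S(C)(=O)=O)[CH:3]=[CH:6][CH:2]=[CH:4]1`. As drawn, from left to right, this step is a retro-Diels-Alder loss of carbon dioxide from the bicyclic adduct of a 2-pyrone and an alkene. The reactant is a bicyclic lactone built on a six-membered carbon ring. A bridge of two atoms, the carbonyl carbon C8 and the ester oxygen O9, spans that ring from C4 to C3. On one side of the bridge, C3 and C4 are linked through C6 and C2, which share a double bond; on the other, they are linked through two saturated ring carbons. C3 carries one hydrogen, O9, C6 and the ring carbon that bears the methylsulfonyl group. C4 carries one hydrogen, C8, C2 and the ring carbon that bears the methyl group. C4-C8 breaks and C3-O9 breaks, so the bridge leaves as carbon dioxide. O9-C8 rises to a double bond. In the ring, C4-C2 rises to a double bond, C6-C3 rises to a double bond, and C2-C6 drops to a single bond, which gives a cyclohexadiene. Every structure stays as optimised in the gas phase; a solvent model changes the energy alone; one level serves throughout, B3LYP-D3(BJ)/def2-SVP, and the energies are electronic; the zero of every barrier is the reactant at its lowest located minimum. This step's barrier is 31.5 kcal/mol in the gas phase and 30.2 kcal/mol in a conductor-like polarizable continuum model of toluene, a shift of -1.3 kcal/mol with the change of medium. Among the steps counted for the class, 400 in all, this change of medium moves the barrier by -0.9 kcal/mol in the median; -1.2 kcal/mol to -0.3 kcal/mol covers eight of ten steps; this step belongs to those counted and lies below that span. As for a further step of this class, the estimate of the barrier in the conductor-like model of toluene is the value in the gas phase less 0.9 kcal/mol; the margin on that is 0.6 kcal/mol, the span's greatest distance from the median; the margin is on the shift alone, not on how true the continuum model is; more than half of the median shift is margin here (0.6 kcal/mol of 0.9 kcal/mol): the direction carries to a further step, the size much less so. On the present step 31.5 kcal/mol less 0.9 kcal/mol comes out at 30.6 kcal/mol, while the conductor-like model of toluene gives 30.2 kcal/mol; the gap, 0.4 kcal/mol, lies inside the margin; without the 0.9 kcal/mol of the rule the gap is 1.3 kcal/mol; a step past the span's end nearer the median may still be inside the margin, which goes by the longer side. On the same geometries the more reliable ωB97M-V/def2-TZVP gives this step a gas-phase barrier of 38.7 kcal/mol.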